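In the reactant, `[C@@H]1(N(c2ccc(O)cc2)C(CS1)=O)c1cc(O)cc(OC[CH:6]=[CH2:4])[c:3]1`, C3 is a ring carbon that carries no hydrogen. One ring neighbour of C3 bears the allyl ether oxygen, and the other bears the five-membered ring that holds sulfur and nitrogen. The allyl group has C4 as its terminal methylene, joined to C6 by the double bond. The product is `c1cc(ccc1N1C(=O)CS[C@H]1c1[c:3]2c(cc(c1)O)OC[CH:6][CH2:4]2)O`, with C4 bonded to C3 and a new ring that contains the ether oxygen. As drawn, the step is a closure of a six-membered ring by an aryl radical onto an allyl group. The new bond is C4-C3, and C4-C6 becomes a single bond.

The forecaster reasoned that attack at an unsubstituted terminal carbon should be electronically favourable for an aryl radical. It reasoned that the cost should lie in the tether through oxygen, which would have to bend to bring the alkene end to the in-plane radical orbital. It judged that this would lift the barrier above that of a simple addition between two separate molecules. The forecaster reasoned that a very reactive aryl radical would give way to a more stable alkyl radical, so the transition state should come early and the forming bond should stay long. It expected the tether to tighten that bond slightly.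

The alkene double bond shows C4-C6 of length 1.32 Å at the reactant end. The forming bond appears with a C4-C3 length of 2.32 Å in the transition structure, beside a C4-C6 distance of 1.35 Å at the saddle. The forecast of 2.29 Å for C4-C3 turned out 0.03 Å too short. The closed ring then shows C4-C3 of length 1.51 Å at the product end of the path, with C4-C6 at 1.48 Å at the path's end.

Barriers start from the starting minimum, in gas-phase electronic energy. A neural network potential named OrbMol v2 provided energies and geometries. The ring closure faces a 6.4 kcal/mol barrier. The blind guess of 8.0 kcal/mol for the barrier ended up 1.6 kcal/mol too high. The step comes with a reaction energy of -37.0 kcal/mol between the path's two minima. One initial conformer underlies the barrier. The potential was fitted to ωB97M-V in def2-TZVPD.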